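Let us start with what is on the board. The ketene is `O=[C:3]=[CH:1]F`: C1 carries the fluorine and one hydrogen, and C3 is the central carbon, with its oxygen doubly bonded. The aldehyde is `COC[CH:6]=[O:7]`: C6 is the carbonyl carbon, it carries one hydrogen and a methoxymethyl group, and O7 is the carbonyl oxygen. The ether oxygen stands on the methylene next to C6. Each reacting carbon of the new carbon-carbon link thus brings one group for us to watch: the fluorine on C1 and the methoxymethyl group on C6.

Now we connect the two molecules. C1-C6 forms and C3-O7 forms, while C1-C3 drops to a single bond and C6-O7 drops to a single bond. The product is a lactone with a four-membered ring. Both paths make these same bonds from the same two molecules, and what separates them is a matter of configuration. We write the trans lactone `COC[C@H:6]1[O:7][C:3](=O)[C@@H:1]1F` on the left of the board and the cis lactone `COC[C@@H:6]1[O:7][C:3](=O)[C@@H:1]1F` on the right. As drawn, the two products share the configuration at C1 and differ at C6. In full, the left-hand change is `O=[C:3]=[CH:1]F.COC[CH:6]=[O:7]>>COC[C@@H:6]1[C@@H:1](F)[C:3](=O)[O:7]1` and the right-hand change is `O=[C:3]=[CH:1]F.COC[CH:6]=[O:7]>>COC[C@H:6]1[C@@H:1](F)[C:3](=O)[O:7]1`.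

What might we read into this fork from the drawings alone? The forecaster reasoned that on the trans lactone path the fluorine and the methoxymethyl group would lie on opposite sides of the closing ring. It argued that this would avoid the eclipsing that a four-membered ring should enforce on cis neighbours. It reasoned that the cis path would bring the methoxymethyl group past the fluorine, with partial eclipsing present at the transition state. It thought that the trans arrangement would also keep the ether oxygen away from the fluorine and avoid lone-pair repulsion. The forecaster expected that the trans lactone path would have the lower barrier.

We need one yardstick for every energy from here on: energies are given in electronic energy at ωB97M-V/def2-TZVP//B3LYP-D3(BJ)/def2-SVP in the gas phase, unless something else is named, and a barrier is counted from the separated molecules. The blind forecast that the trans lactone path would have the lower barrier does not hold: the barrier in electronic energy above the separated molecules at ωB97M-V/def2-TZVP//B3LYP-D3(BJ)/def2-SVP in the gas phase on the trans lactone path, 11.0 kcal/mol, and that on the cis lactone path, 11.6 kcal/mol, are about the same.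

Let us walk to each saddle point in turn. For the trans lactone, the optimised structure has 2.43 Å for C1-C6 and 1.80 Å for C3-O7 at the transition state of the trans lactone path. For the cis lactone, the saddle point comes with 2.33 Å for C1-C6 and 1.89 Å for C3-O7 at the transition state of the cis lactone path. How far have these bonds come on each side? We fix our measure here: by bond order is meant the Wiberg bond order in the IAO basis, at B3LYP-D3(BJ)/def2-SVP. On the left of the board, on average the two forming bonds stand at 30% of their change in bond order at the transition state of the trans lactone path. On the right, on average the two forming bonds stand at 29% of their change in bond order at the transition state of the cis lactone path. And where do both saddle points stand along their paths? The transition state is early in both paths.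

Now we set the two saddle points side by side as energies. The barrier in electronic energy above the separated molecules at ωB97M-V/def2-TZVP//B3LYP-D3(BJ)/def2-SVP in the gas phase of the cis lactone path and that of the trans lactone path lie 0.6 kcal/mol apart, which counts as about the same. The trans lactone path and the cis lactone path lie too close to name a winner.

Where do the two structures differ in shape? At the new carbon-carbon bond, C1-C6 at the transition state of the cis lactone path, 2.33 Å, is shorter than that bond at the transition state of the trans lactone path, 2.43 Å. At the new carbon-oxygen bond, C3-O7 at the transition state of the trans lactone path, 1.80 Å, is shorter than that bond at the transition state of the cis lactone path, 1.89 Å. The balance between the two forming bonds has its own number, and here the synchronicity at the transition state of the cis lactone path, 0.87, is larger than that at the transition state of the trans lactone path, 0.79.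

At the product end of the board, the reaction energy in electronic energy between the separate, relaxed molecules of the two sides at ωB97M-V/def2-TZVP//B3LYP-D3(BJ)/def2-SVP in the gas phase on the trans lactone path, -47.7 kcal/mol, is lower than that on the cis lactone path, -46.0 kcal/mol. We close with the barriers once more, now from the method that gave the geometries: the barrier in electronic energy above the separated molecules at B3LYP-D3(BJ)/def2-SVP in the gas phase on the trans lactone path, 7.4 kcal/mol, and that on the cis lactone path, 7.8 kcal/mol, are about the same.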